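How high is the barrier of this step, and what exactly is that number counted from?

Start with the drawing: `CC(C)(C)O/[CH:1]=[CH:8]/[O:2][CH2:9][C:4]#[CH:5]>>CC(C)(C)O[C@H:1]([CH:5]=[C:4]=[CH2:9])[CH:8]=[O:2]`. On the left, a tert-butoxy group sits on C1, and C1 is double-bonded to C8. C8 carries O2, and O2 is joined to the methylene carbon C9, which bears the alkyne carbons C4 and C5. On the right, C1 still holds the tert-butoxy group, and it now also bears C5 and the aldehyde carbon C8. C1-C5 forms and O2-C9 breaks. C8-O2 rises to a double bond, C9-C4 rises to a double bond, C4-C5 drops from a triple to a double bond, and C1-C8 drops to a single bond. At the transition state the reacting atoms form a ring of six atoms. As drawn, from left to right, this step is a propargyl Claisen-type [3,3]-sigmatropic rearrangement to an allene.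

Here is what a forecaster expected from these structures. The forecaster reasoned that the tert-butoxy group on C1 would enrich the vinyl fragment in electrons and lower the barrier somewhat. The forecaster argued that the alkyne end would resist bending and that the step would be a little slower for it. The forecaster reasoned that the new carbonyl double bond and the new carbon-carbon sigma bond would drive the reaction; it thought that the allene would make the release of energy a little smaller. The forecaster concluded that these effects would settle into one estimate for the barrier and another for the reaction energy.

Now to the height itself. For everything that comes next, barriers are counted from the reactant at its lowest located minimum; unless something else is named they are given in electronic energy, in the gas phase, at ωB97M-V/def2-TZVP//B3LYP-D3(BJ)/def2-SVP. The calculation finds a barrier in electronic energy above the reactant at its lowest located minimum at ωB97M-V/def2-TZVP//B3LYP-D3(BJ)/def2-SVP in the gas phase that comes to 28.6 kcal/mol. The blind forecast of 27.0 kcal/mol for the barrier in electronic energy above the reactant at its lowest located minimum at ωB97M-V/def2-TZVP//B3LYP-D3(BJ)/def2-SVP in the gas phase came out 1.6 kcal/mol too low, which counts as a hit.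

That count starts at the lowest minimum of the reactant. The path also has a minimum at its reactant end, which is a starting point of its own. Counted from there, the climb comes to a barrier in electronic energy above the minimum at the reactant end of the path at ωB97M-V/def2-TZVP//B3LYP-D3(BJ)/def2-SVP in the gas phase that comes to 28.6 kcal/mol.

Next, hold the structures fixed and change the level. Keeping the structures of the saddle point and of the minima on both sides as B3LYP-D3(BJ)/def2-SVP gave them, the barrier in electronic energy above the reactant at its lowest located minimum in the gas phase is 23.1 kcal/mol at B3LYP-D3(BJ)/def2-SVP, 21.6 kcal/mol at B3LYP-D3(BJ)/def2-TZVP, 27.8 kcal/mol at ωB97X-D/6-311+G(d,p) and 28.6 kcal/mol at ωB97M-V/def2-TZVP. Against the geometry's own level, going from B3LYP-D3(BJ)/def2-SVP to B3LYP-D3(BJ)/def2-TZVP//B3LYP-D3(BJ)/def2-SVP, in electronic energy in the gas phase, lowers the barrier, counted from the reactant at its lowest located minimum, by 1.5 kcal/mol. Beside that stands a second shift: going from B3LYP-D3(BJ)/def2-SVP to ωB97X-D/6-311+G(d,p)//B3LYP-D3(BJ)/def2-SVP, in electronic energy in the gas phase, raises the barrier, counted from the reactant at its lowest located minimum, by 4.7 kcal/mol.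

The medium comes last. Acetonitrile appears in two continuum models: going from the gas phase to a conductor-like polarizable continuum model of acetonitrile at B3LYP-D3(BJ)/def2-SVP, in electronic energy, moves the barrier, counted from the reactant at its lowest located minimum, by 0.0 kcal/mol, which counts as about the same, and going from the gas phase to the SMD (solvation model based on density) continuum model of acetonitrile at B3LYP-D3(BJ)/def2-SVP, in electronic energy, moves the barrier, counted from the reactant at its lowest located minimum, by 0.3 kcal/mol, which counts as about the same. Toluene appears in the same two: going from the gas phase to a conductor-like polarizable continuum model of toluene at B3LYP-D3(BJ)/def2-SVP, in electronic energy, moves the barrier, counted from the reactant at its lowest located minimum, by 0.0 kcal/mol, which counts as about the same, and going from the gas phase to the SMD (solvation model based on density) continuum model of toluene at B3LYP-D3(BJ)/def2-SVP, in electronic energy, moves the barrier, counted from the reactant at its lowest located minimum, by 0.5 kcal/mol, which counts as about the same.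

That leaves the place where the step leads. The path shows a reaction energy in electronic energy between the minima at the two ends of the path at ωB97M-V/def2-TZVP//B3LYP-D3(BJ)/def2-SVP in the gas phase that comes to -23.2 kcal/mol. The geometry's own level shows a reaction energy in electronic energy between the minima at the two ends of the path at B3LYP-D3(BJ)/def2-SVP in the gas phase that comes to -24.0 kcal/mol. The two sides show a reaction energy in electronic energy between the separate, relaxed molecules of the two sides at ωB97M-V/def2-TZVP//B3LYP-D3(BJ)/def2-SVP in the gas phase that comes to -23.2 kcal/mol. The blind forecast of -14.0 kcal/mol for the reaction energy in electronic energy between the separate, relaxed molecules of the two sides at ωB97M-V/def2-TZVP//B3LYP-D3(BJ)/def2-SVP in the gas phase came out 9.2 kcal/mol too high.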